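The question is this: for the step `FC(F)(F)Oc1cc[c:9]([C:1](=[O:6])[N-:5][Cl:7])cc1>>FC(F)(F)Oc1cc[c:9]([N:5]=[C:1]=[O:6])cc1.[Cl-:7]`, which bonds change, how high is the barrier, and what does the transition state look like?

A forecaster working blind had the structures, the bonds that change, the level, the medium and the question before it, and it had no number of the calculation. The structures can be read directly. On the left, N5 carries Cl7 and the formal negative charge, and it is joined to the carbonyl carbon C1. C1 also bears O6 and the ring carbon C9. On the right, C9 is joined to N5, the chain N5, C1, O6 is cumulated, and chlorine stands alone as the anion. Two bonds break, C9-C1 and N5-Cl7, and one forms, C9-N5. C1-N5 rises to a double bond. The six-membered ring and its para trifluoromethoxy group are drawn alike on both sides.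

The step drawn here, read from left to right, is a Hofmann rearrangement of an N-haloamide anion to an isocyanate and a halide ion.

The forecaster pictured C9 sliding from C1 onto N5 while N5-Cl7 stretches. It expected C9 to be partly bonded to both C1 and N5 at the saddle point. The forecaster reasoned that the trifluoromethoxy group would mildly deactivate the migrating ring. It also reasoned that a polar continuum would stabilise the anionic reactant and raise the barrier. From these two effects the forecaster inferred a definite barrier height. For the geometry, C9-C1 should be appreciably stretched and still substantially intact. C9-N5 should be only partly formed, and N5-Cl7 should be quite long. The forecaster judged the loss of chloride to be well advanced and the migration to be roughly midway; it concluded that the transition state would be central.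

Now the calculation, beginning with the energies. For these, barriers are counted from the minimum at the reactant end of the path; unless something else is named they are given in electronic energy, in a conductor-like polarizable continuum model of water, at ωB97M-V/def2-TZVP//B3LYP-D3(BJ)/ma-def2-SVP (with p functions on hydrogen); the geometries were optimised in that medium too.

Over the whole step the calculation gives a reaction energy of -37.3 kcal/mol in electronic energy between the minima at the two ends of the path at ωB97M-V/def2-TZVP//B3LYP-D3(BJ)/ma-def2-SVP (with p functions on hydrogen) in a conductor-like polarizable continuum model of water. The path runs in one stage.

How high is the climb to the saddle point? The barrier in electronic energy above the minimum at the reactant end of the path in a conductor-like polarizable continuum model of water, always with the saddle point and the minima on both sides as optimised at B3LYP-D3(BJ)/ma-def2-SVP (with p functions on hydrogen), comes to 15.5 kcal/mol at B3LYP-D3(BJ)/ma-def2-SVP (with p functions on hydrogen), 17.6 kcal/mol at B3LYP-D3(BJ)/def2-TZVP, 23.8 kcal/mol at M06-2X/def2-TZVP, 21.8 kcal/mol at ωB97X-D/def2-TZVP and 23.4 kcal/mol at ωB97M-V/def2-TZVP. The blind forecast of 20.0 kcal/mol for the barrier in electronic energy above the minimum at the reactant end of the path at ωB97M-V/def2-TZVP//B3LYP-D3(BJ)/ma-def2-SVP (with p functions on hydrogen) in a conductor-like polarizable continuum model of water came out 3.4 kcal/mol too low.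

What becomes of the three drawn bonds on the way up? Take the bond the ring must give up. The ring carbon begins on C1, with C9-C1 at 1.52 Å at the reactant end of the path. Next comes C9-C1 at 1.60 Å at the transition state. The forecast of 1.80 Å for C9-C1 came out 0.20 Å too long.

Then the bond that forms. The nitrogen reaches the ring carbon with C9-N5 at 1.95 Å. The forecast of 2.05 Å for C9-N5 came out 0.10 Å too long, which counts as a hit. The finished bond in the isocyanate stands at C9-N5 at 1.39 Å at the product end of the path.

For the leaving chlorine the optimised structures have N5-Cl7 at 1.79 Å at the reactant end of the path and then N5-Cl7 at 2.42 Å at the transition state.

Lengths alone leave open how much bonding remains, so bond orders and charges come next. Here the bond orders are of Wiberg's kind, in the IAO basis and the charges are IAO charges, at B3LYP-D3(BJ)/ma-def2-SVP (with p functions on hydrogen).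

The saddle point carries a C9-N5 bond order of 0.34 at the transition state, a C9-C1 bond order of 0.69 and an N5-Cl7 bond order of 0.32. Around C1 it has a C1-N5 bond order of 1.63 and an O6-C1 bond order of 1.57.

Where does the negative charge sit on the way? Chlorine carries a charge of -0.10 e on Cl7 at the reactant end of the path and then a charge of -0.71 e on Cl7 at the transition state. The nitrogen carries a charge of -0.54 e on N5 at the reactant end of the path and then a charge of -0.34 e on N5 at the transition state.

How far has each bond come? N5-Cl7 has covered 66% of the way to its product bond order. For the ring carbon, C9-N5 has covered 31% of the way to its product bond order, and C9-C1 has covered 28% of the way to its product bond order. As to the sequence, along the path C9-N5 lags behind N5-Cl7, and along the path N5-Cl7 changes before C9-C1. Over all three bonds, the three forming and breaking bonds have made 42% of their change in bond order on average at the transition state, and the step has a synchronicity of 0.71 at the transition state.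

The blind forecast that the transition state would be central holds: the saddle point is central.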